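`C[C:1]#[N+:5][CH-:7]/[C:8](C)=[C:2](/c1ccccn1)[CH3:3]`

The bonds to make and break are both bonds to H3, and the drawing shows them: `C[C:1]#[N+:5][CH-:7]/[C:8](C)=[C:2](/c1ccccn1)[CH3:3]>>C/[CH:1]=[N:5]/[CH:7]=[C:8](/C)[C:2](c1ccccn1)=[CH2:3]`. H3-C1 forms and H3-C3 breaks. As drawn, from left to right, this step is a [1,6] shift of hydrogen from a methyl group, cis to the dipole on the far carbon of the vinyl group, to the nitrile carbon of a C-vinyl nitrile ylide, giving a 2-azatriene.

Read the left side as you would any structure on the page. C1 carries a methyl group and is triply bonded to N5, which bears the plus charge. C7, next to N5, bears the minus charge. C7 is joined to C8, which carries a methyl group and a double bond to C2. C2 holds a pyridine ring and the methyl carbon C3. So H3 has to travel from one end of the chain C3, C2, C8, C7, N5, C1 to the other.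

Follow the hydrogen and the rest of the drawing changes with it: C3-C2 rises to a double bond, C8-C7 rises to a double bond, C2-C8 drops to a single bond, and C1-N5 drops from a triple to a double bond.

How high is the barrier to this move? From which point is it counted? And what becomes of the figure when the same geometries go to other levels?

Here the level is ωB97M-V/def2-TZVP//B3LYP-D3(BJ)/def2-SVP in the gas phase, energies are told in electronic energy and a barrier is measured from the reactant at its lowest located minimum, save where something else is named. On its way from C3 to C1, H3 faces a barrier that comes to 14.3 kcal/mol in electronic energy above the reactant at its lowest located minimum at ωB97M-V/def2-TZVP//B3LYP-D3(BJ)/def2-SVP in the gas phase.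

The path also has a starting point of its own, the minimum at its reactant end. Counted from there, the same saddle point carries a barrier that comes to 12.8 kcal/mol in electronic energy above the minimum at the reactant end of the path at ωB97M-V/def2-TZVP//B3LYP-D3(BJ)/def2-SVP in the gas phase.

Now keep the structures and change the level. On the geometries optimised at B3LYP-D3(BJ)/def2-SVP, the saddle point's and those of the minima on both sides, the barrier in electronic energy above the reactant at its lowest located minimum in the gas phase comes to 11.7 kcal/mol at B3LYP-D3(BJ)/def2-SVP, 11.7 kcal/mol at B3LYP-D3(BJ)/6-31G(d), 14.7 kcal/mol at M06-2X/6-311+G(d,p), 13.1 kcal/mol at ωB97X-D/6-311+G(d,p) and 14.3 kcal/mol at ωB97M-V/def2-TZVP.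

Take the other levels one at a time. To begin with, from B3LYP-D3(BJ)/def2-SVP to B3LYP-D3(BJ)/6-31G(d)//B3LYP-D3(BJ)/def2-SVP the barrier, counted from the reactant at its lowest located minimum, moves by 0.0 kcal/mol: the two values count as about the same; both barriers are in electronic energy in the gas phase. Next, from B3LYP-D3(BJ)/def2-SVP to M06-2X/6-311+G(d,p)//B3LYP-D3(BJ)/def2-SVP the barrier, counted from the reactant at its lowest located minimum, rises by 3.0 kcal/mol; both barriers are in electronic energy in the gas phase. Finally, from B3LYP-D3(BJ)/def2-SVP to ωB97X-D/6-311+G(d,p)//B3LYP-D3(BJ)/def2-SVP the barrier, counted from the reactant at its lowest located minimum, rises by 1.4 kcal/mol; both barriers are in electronic energy in the gas phase.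

At the far end of the path stands the product, where C1 carries the former H3 and C3 is a methylene end on C2. Where does the energy stand once H3 has landed?

The step ends with a -28.1 kcal/mol reaction energy in electronic energy between the minima at the two ends of the path at ωB97M-V/def2-TZVP//B3LYP-D3(BJ)/def2-SVP in the gas phase. The same step carries a -22.0 kcal/mol reaction energy in electronic energy between the minima at the two ends of the path at B3LYP-D3(BJ)/def2-SVP in the gas phase.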